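`C[C:5](=O)[C@@H:3](N)[CH2:8][OH:4]`

C5-O4, C3-C5 and C8-O4 are the bonds to be made and broken in `C[C:5](=O)[C@@H:3](N)[CH2:8][OH:4]>>N[CH:3]=[CH2:8].C[C:5](=O)[OH:4]`. A carbon-oxygen bond forms, a carbon-carbon bond breaks, a carbon-oxygen bond breaks and a carbon-carbon single bond becomes a double bond: this pattern the step shares with the other members of its class, steps that start from one molecule, all from two public data sets, all recomputed at one level. In the steps of one class the same bonds change and the same ones share an atom; the members have at most 10 non-hydrogen atoms.

The starting material is a single open-chain molecule, a methyl ketone with an amino group and a hydroxyl group on the chain. C5 is the ketone carbon: it carries the methyl group and the carbonyl oxygen, and it is bonded to C3. C3 is a stereocentre with the amino group and one hydrogen on it, and its other neighbour is the methylene carbon C8. C8 carries the hydroxyl oxygen O4. O4 and C5 are the two ends of the chain C5, C3, C8, O4.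

The new bond is C5-O4, from the hydroxyl oxygen to the ketone carbon. C8-O4 breaks, C3-C5 breaks, and the molecule comes apart into two. C3-C8 rises to a double bond. At the saddle point C3, C5, O4 and C8 make up a ring of four atoms. C5 now bears the methyl group, the carbonyl oxygen and O4 with its hydrogen, as the carboxyl carbon of acetic acid, `CC(=O)O`. C3 and C8 now share the double bond of vinylamine, `[CH2:8]=[CH:3]N`, with the amino group on C3 and C8 a methylene end.

In this class one molecule passes through the saddle point; its barriers here are measured from the minimum at the reactant end of the path, at B3LYP-D3(BJ)/def2-SVP, gas phase, on that level's own geometries and harmonic frequencies. Vibrations keep half a quantum each even at absolute zero: the zero-point energy; its change on the way to the saddle point goes into the barrier. This step has an electronic barrier of 62.7 kcal/mol; with zero-point energy it stands at 60.1 kcal/mol: a correction of -2.6 kcal/mol. 325 of this class's steps give a median correction of -3.1 kcal/mol; their middle four fifths span -4.3 kcal/mol to -2.0 kcal/mol; the step told here lies inside that range. Taking 3.1 kcal/mol off the electronic barrier of each of these steps gave the one with zero-point energy to within 1.2 kcal/mol in at least four cases in five: the margin to keep. What the median correction gives here, 59.6 kcal/mol, misses the computed 60.1 kcal/mol by 0.5 kcal/mol: inside the margin.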